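Reading `COC[C-:1]([N+:6]#[C:5]C)[C:8](C)=[O:3]>>COC[c:1]1[n:6][c:5](C)[o:3][c:8]1C` from the left, C1 carries a methoxymethyl group and a formal negative charge, and it is bonded to N6 and to C8. N6 holds a formal positive charge and a triple bond to C5, which bears a methyl group. C8 bears the other methyl group and a double bond to O3.

The step drawn here, read from left to right, is a ring closure of a C-acyl nitrile ylide to an oxazole.

Which bonds have to change? C5-O3 forms, and it is the one new bond. C8-O3 drops to a single bond, C5-N6 drops to a double bond, and C1-C8 rises to a double bond. The product `COCc1nc(C)oc1C` holds a five-membered ring.

How close have O3 and C5 come at the transition state? The optimised structure has C5-O3 measuring 2.47 Å at the transition state, and the path ends with C5-O3 measuring 1.36 Å at the product end of the path.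

How far has the new bond developed at that point? Charges are IAO charges and bond orders are Wiberg bond orders in the IAO basis, at B3LYP-D3(BJ)/def2-SVP. The new bond stands at a C5-O3 bond order of 0.17 at the transition state. C5-O3 has covered 10% of the way to its product bond order.

What of the neighbouring bonds in the ring? The same structure shows a C8-O3 bond order of 1.66, a C1-C8 bond order of 1.16 and a C5-N6 bond order of 2.18.

Does charge shift at the two ends of the new bond as they meet? For the carbon end, the calculation has 0.07 e on C5 at the reactant end of the path and 0.15 e on C5 at the transition state. The oxygen end shows -0.46 e on O3 at the reactant end of the path and -0.47 e on O3 at the transition state.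

Where does this point lie between reactant and product? The transition state is early.

How high is the climb to it? Barriers are counted from the reactant at its lowest located minimum; unless something else is named they are given in electronic energy, in the gas phase, at ωB97M-V/def2-TZVP//B3LYP-D3(BJ)/def2-SVP. The calculation gives a barrier in electronic energy above the reactant at its lowest located minimum at ωB97M-V/def2-TZVP//B3LYP-D3(BJ)/def2-SVP in the gas phase that comes to 1.0 kcal/mol.

And where does the step end? For the whole step, the computed result is a reaction energy in electronic energy between the separate, relaxed molecules of the two sides at ωB97M-V/def2-TZVP//B3LYP-D3(BJ)/def2-SVP in the gas phase that comes to -49.7 kcal/mol.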